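What could the forecaster see, and what not? It saw the two drawn structures, the list of bonds that change, the method and the medium. It saw no energy, no length, no bond order. I start from the same place.

The reactant is `[H]/N=[C:9](/[N:5]=[C:7](\C)N)[C:4](N)=O`. The amide carbon C4 hangs on C9. C9 also carries an imino nitrogen and is linked through N5 to C7. C7 bears a methyl group and an amino group. The product is `C[C:7](N)([N:5]=[C:9]=N)[C:4](N)=O`. There C4 is attached to C7. So C4-C9 breaks and C4-C7 forms. The amide group moves from one carbon to the other, across N5. The reacting atoms C4, C9, N5 and C7 form a ring of four atoms at the transition state.

Now the forecast. The forecaster reasoned that a shift of a carbon group through so small a ring would have no easy orbital route. It thought that the carbonyl system of the migrating carbon could ease the constraint somewhat. It also thought that the lone pairs of the neighbouring nitrogens should steady any positive character at C9 and C7. Even so, it expected a costly climb. The forecaster judged the reaction to be close to thermoneutral or somewhat uphill, so it expected a central transition state. It expected the breaking bond to be stretched beyond a normal single bond, and it expected the forming bond to be a little longer than the breaking one.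

I go to the geometry next. I take the breaking bond and note its starting point: the optimised reactant has C4-C9 measuring 1.54 Å at the reactant end of the path. The saddle point shows C4-C9 measuring 2.11 Å at the transition state. On this distance, the forecast of 1.98 Å for C4-C9 came out 0.13 Å too short, which counts as a hit.

Then the forming bond. At the same saddle point I find C4-C7 measuring 2.26 Å. The forecast of 2.10 Å for C4-C7 came out 0.16 Å too short.

How far have the two bonds come? A convention is needed here: the charges are IAO charges and the bond orders are of Wiberg's kind, in the IAO basis. For the breaking bond, C4-C9 has made 64% of its change in bond order at the transition state. For the forming bond, C4-C7 has made 27% of its change in bond order. Over both, the two forming and breaking bonds have made 46% of their change in bond order on average. As to where the saddle point lies, the blind forecast that the transition state would be central holds: this is a central transition state.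

Now the height. One more convention: energies are given in electronic energy at B3LYP-D3(BJ)/def2-SVP in the gas phase, unless something else is named, and a barrier is counted from the minimum at the reactant end of the path. I begin with a cross-check, and the calculation gives a barrier in electronic energy above the minimum at the reactant end of the path at ωB97M-V/def2-TZVP//B3LYP-D3(BJ)/def2-SVP in the gas phase that comes to 77.8 kcal/mol. Next comes a barrier in electronic energy above the minimum at the reactant end of the path at B3LYP-D3(BJ)/def2-SVP in the gas phase that comes to 76.6 kcal/mol. For the climb, the blind forecast of 40.0 kcal/mol for the barrier in electronic energy above the minimum at the reactant end of the path at B3LYP-D3(BJ)/def2-SVP in the gas phase came out 36.6 kcal/mol too low.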